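`CO[CH:9]=[C:7]=O.CC(C)(C)OC[CH:2]=[O:5]>>CO[C@H:9]1[C:7](=O)[O:5][C@H:2]1COC(C)(C)C`

`CO[CH:9]=[C:7]=O.COC(=O)OC[CH:2]=[O:5]>>COC(=O)OC[C@@H:2]1[C@H:9](OC)[C:7](=O)[O:5]1`

The two reactions shown share their class: either one, taken from left to right as drawn, is a [2+2] cycloaddition of a ketene with a carbonyl compound to a beta-lactone.

One group is changed between the two structures: the tert-butoxy member has a tert-butoxy group where the methoxycarbonyloxy member has a methoxycarbonyloxy group. On the left-hand side of either reaction stand two molecules. One, in both members, is a ketene with the carbon chain C9 and C7, a terminal oxygen on C7 and a methoxy group on C9. The other is an aldehyde whose carbonyl group is C2 double-bonded to O5; C2 carries a methylene carbon, and the changed group is bonded to that methylene carbon through an oxygen of its own. On the right-hand side of either reaction stands one molecule, a beta-lactone with a four-membered ring. The ring atoms are C2, C9, C7 and O5. The right-hand side has two bonds that the left-hand side lacks: C9-C2 forms, and C7-O5 forms. Of the double bonds on the left, C9-C7 drops to a single bond, and C2-O5 drops to a single bond. The changed group stands on no atom whose bonds change, but on a neighbour of one: on both sides the methylene carbon lies between it and C2.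

The four numbers rest on the structures optimised at B3LYP-D3(BJ)/def2-SVP; one definition serves both members: right-hand side less left-hand side, taken between the separate, relaxed molecules of the two sides; lower means further towards the negative; at 1.0 kcal/mol or less apart, two reaction energies are too close to call; the reaction energies compared are electronic ones, for the gas phase.

The tert-butoxy member has a reaction energy of -38.6 kcal/mol at B3LYP/def2-SVP, the methoxycarbonyloxy member one of -38.2 kcal/mol: a difference of 0.4 kcal/mol, too close to call.

The tert-butoxy member's reaction energy at B3LYP-D3(BJ)/def2-SVP amounts to -44.2 kcal/mol, the methoxycarbonyloxy member's to -42.8 kcal/mol; the two differ by 1.4 kcal/mol, with the tert-butoxy member the lower.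

Subtracting the tert-butoxy member's reaction energy from the methoxycarbonyloxy member's gives the energy of a formal exchange: the methoxycarbonyloxy member's reaction forwards, the tert-butoxy member's backwards.

Putting B3LYP-D3(BJ)/def2-SVP in place of B3LYP/def2-SVP shifts the tert-butoxy member's reaction energy by -5.6 kcal/mol and the methoxycarbonyloxy member's by -4.6 kcal/mol; that takes the difference from +0.4 kcal/mol to +1.4 kcal/mol: a change of 1.0 kcal/mol.

For this class the count runs over 461 pairs, which draw on 357 reactions: a reaction energy shifts by 5.4 kcal/mol in the median, a difference by 0.9 kcal/mol (sizes only); eight in ten differences change by 1.5 kcal/mol at most; for the 396 pairs that can be ranked at B3LYP/def2-SVP, the ranking at B3LYP-D3(BJ)/def2-SVP is the same in 379, reversed in none and too close to call in 17; the pairs counted for the class include this pair.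

For one more pair from the class, no correction is applied: the difference at B3LYP/def2-SVP is taken over at B3LYP-D3(BJ)/def2-SVP, and eight times out of ten that misses by 1.5 kcal/mol or less; the ranking is kept in 379 of 396 ranked pairs; for a single reaction energy the median shift is 5.4 kcal/mol: at least twice a difference's 0.9 kcal/mol; the accuracy of either level is not what these counts test.

Held against that rule, this pair's difference changes by 1.0 kcal/mol, within the rule's 1.5 kcal/mol; no ranking can be given at B3LYP/def2-SVP; at B3LYP-D3(BJ)/def2-SVP the tert-butoxy member is the lower.

How often such an estimate holds was counted on some computed cases of the class; for further cases it may hold less often.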